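In `COc1ccc([C-:4]([CH:5]=[CH2:7])[N+:2](C)=[CH2:8])cc1>>COc1ccc([C:4]2=[CH:5][CH2:7][CH2:8][N:2]2C)cc1`, the reactant carries a formal negative charge on C4 and a formal positive charge on the neighbouring N2. C4 bears an aromatic ring with a methoxy group para to it, and it also bears a vinyl group, whose inner carbon is C5 and whose terminal methylene is C7. N2 bears a methyl group and is double-bonded to C8, a methylene end. The reactant is an ylide, and both reacting ends, C7 and C8, lie within this single molecule, linked through the chain of C5, C4 and N2. The new bond C8-C7 forms between the two methylene ends. In the same step, N2-C8 drops to a single bond, C5-C7 drops to a single bond, and C4-C5 rises to a double bond. The product is a neutral cyclic enamine with a new five-membered ring that holds the nitrogen. C7 and C8 are now ring methylene groups, and the formal charges on C4 and N2 are gone.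

The numbers of 39 reactions of our own computing, each, as drawn, a 1,5-electrocyclisation of a C-vinyl azomethine ylide, stand together on a card (a summary in numbers, counted over reactions of one class) of this reaction's class; these reactions all start from an N-methyl azomethine ylide with a CH2 end and with a vinyl group and a second group on its other carbon. At ωB97M-V/def2-TZVP//B3LYP-D3(BJ)/def2-SVP in the gas phase, all energies are electronic; a barrier counts from the minimum at the reactant end of the path. The card's barriers have a median of 7.2 kcal/mol; eight of ten lie between 6.1 kcal/mol and 8.2 kcal/mol. Tried on its own members, each left out in turn, the median of the others misses the calculated barrier by 0.7 kcal/mol on the mean; 97% of these estimates lie within two kcal/mol. The other members' median gives this reaction 7.2 kcal/mol. The calculation on this reaction itself puts the barrier at 6.8 kcal/mol. That lies inside the span of the card's middle eight tenths. By 0.4 kcal/mol the estimate is too high: a miss smaller than the card's mean error, 0.7 kcal/mol. At the saddle point, C8-C7: between 2.44 Å and 2.48 Å in eight of ten of the card's reactions, 2.45 Å by the card's estimate, 2.45 Å in the calculation.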